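Two bonds are at stake in `C[c:4]1[n:3][cH:2][c:6](O)[n:9]1N>>C[C:4]1=[N:3][CH:2]1/[C:6](O)=[N:9]/N`: C4-C2 has to be made and N9-C4 has to be broken. The steps of its class are taken from two public data sets and computed anew: those in which the same pattern of bonds between the same elements forms, breaks and changes in order.

What are you looking at on the left? It is an imidazole, a five-membered ring that runs N9, C4, N3, C2, C6 and back to N9. Now, what sits on each of these atoms? C4 stands between the two ring nitrogens and bears a methyl group. N3 bears neither hydrogen nor substituent. C2 bears one hydrogen. C6 bears a hydroxyl group. N9 bears an amino group, so this ring atom is bonded to a second nitrogen outside the ring. Is either side drawn with a formal charge? Neither is. One molecule goes in and one comes out, with the same atoms on both sides, and the step has no second partner.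

So what does the new bond make? C4 and C2 are both bonded to N3, so C4-C2 closes a ring of three atoms: C2, C4 and N3. N9-C4 breaks, and that opens the five-membered ring. In the new ring, C4-N3 rises to a double bond and C2-N3 drops to a single bond. Outside the new ring, C6-C2 drops to a single bond and N9-C6 rises to a double bond.

What does each atom bear in `C[C:4]1=[N:3][CH:2]1/[C:6](O)=[N:9]/N`? C4 still bears the methyl group, and C2 bears its hydrogen and now an open chain through C6. That chain ends in the hydroxyl group on C6 and the amino group on N9.

Barriers from the minimum at the reactant end of the path, in electronic energy, in the gas phase, on geometries optimised at B3LYP-D3(BJ)/def2-SVP. +0.7 kcal/mol: by so much this step's barrier moves from B3LYP/def2-SVP, 87.3 kcal/mol, to B3LYP-D3(BJ)/def2-SVP, 88.0 kcal/mol. Its class, 52 steps computed alike, has a median of +0.2 kcal/mol for that change, with eight of ten from -0.2 kcal/mol to +0.5 kcal/mol: this step lies over the upper end of that span. A small median move, +0.2 kcal/mol: what counts on a next step of this class computed alike is the allowance, 0.4 kcal/mol around the barrier at B3LYP/def2-SVP with the median added: it held in eight of ten or more of these steps. This step's own sum, 87.5 kcal/mol, misses its barrier at B3LYP-D3(BJ)/def2-SVP by 0.5 kcal/mol: more than the allowance; taken as it is, the barrier at B3LYP/def2-SVP misses that at B3LYP-D3(BJ)/def2-SVP by 0.7 kcal/mol; this step is one of the 52 steps counted.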